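Student: Which bonds change in this step, and what becomes of its barrier?

Tutor: Begin with the groups that the drawing places around the reacting atoms: `CCO/[C:4]([CH3:3])=[CH:7]/[C:9](C)=[O:1]>>CCO[C:4](=[CH2:3])/[CH:7]=[C:9](/C)[OH:1]`. The step drawn here, read from left to right, is a [1,5] sigmatropic shift of hydrogen from a methyl group, cis to the carbonyl group, to the oxygen of an enone or enal, giving a dienol. The reactant is an enone. C4 carries an ethoxy group and the methyl carbon C3, which holds H3, and C4 is double-bonded to C7. C7 bears one hydrogen and joins C9, the carbonyl carbon, which carries a methyl group and O1. H3 passes from C3 to O1: H3-C3 breaks and H3-O1 forms. C3-C4 rises to a double bond, C4-C7 drops to a single bond, C7-C9 rises to a double bond, and C9-O1 drops to a single bond. The product is a dienol with a hydroxyl group on C9 and a methylene end at C3.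

No structure was relaxed in a solvent model: each such model acts on the gas-phase geometries as they are; one level serves throughout, B3LYP-D3(BJ)/def2-SVP, and the energies are electronic; as its zero a barrier has the reactant at its lowest located minimum. This step's barrier stands at 28.0 kcal/mol in the gas phase and at 29.0 kcal/mol in a conductor-like polarizable continuum model of acetonitrile; that makes a shift of +1.0 kcal/mol. Across the 169 steps counted in this class, the median of the shifts is +1.1 kcal/mol, and +0.7 kcal/mol to +1.5 kcal/mol is the span of eight in ten; this step belongs to those counted and lies within that span. Where a further step of this class comes in, its barrier in the gas phase plus 1.1 kcal/mol stands for the one in the conductor-like model of acetonitrile; the margin on that is 0.4 kcal/mol, the span's greatest distance from the median; what the margin covers is the shift's spread among the counted steps, not a model's error. Carried out on this step, the rule gives 28.0 kcal/mol plus 1.1 kcal/mol, that is 29.1 kcal/mol; the barrier computed in the conductor-like model of acetonitrile is 29.0 kcal/mol, so that 0.1 kcal/mol lies between the two, inside the margin; the barrier in the gas phase, left as it is, lies 1.0 kcal/mol from the value computed in the conductor-like model of acetonitrile.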